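Two small rings, one group apart. In `C[C@H:6]1[C:9](=O)[CH:2]=[C:3]1c1cccc(C(F)(F)F)c1` the 3-(trifluoromethyl)phenyl group sits on C3, and in `C[C@H:6]1[C:9](=O)[CH:2]=[C:3]1Cl` the chloro group sits on that same atom. Everything else is shared: a methyl group and a hydrogen on C6, a carbonyl at C9, a hydrogen on C2. Both reactants are four-membered rings of C6, C9, C2 and C3.

The 3-(trifluoromethyl)phenyl member as drawn: `C[C@H:6]1[C:9](=O)[CH:2]=[C:3]1c1cccc(C(F)(F)F)c1>>C/[CH:6]=[C:3](\c1cccc(C(F)(F)F)c1)[CH:2]=[C:9]=O`. The chloro member runs the same way: `C[C@H:6]1[C:9](=O)[CH:2]=[C:3]1Cl>>C/[CH:6]=[C:3](\Cl)[CH:2]=[C:9]=O`. One bond breaks, C9-C6, and the ring opens to a chain. Around it the drawing rearranges: C3-C6 rises to a double bond, C2-C3 drops to a single bond, C9-C2 rises to a double bond, and the oxygen stays on C9.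

Where does the varied group stand relative to all this? C3 keeps its neighbours and is no end of the breaking bond. C6, bonded directly to C3, is one of its ends. So the change sits next to an atom that loses a bond.

Open questions for the pair: how high is the barrier with each group on C3, what does the saddle point look like in each member, and where does each step end relative to its ring?

Barriers come next, and the level is ωB97M-V/def2-TZVP//B3LYP-D3(BJ)/def2-SVP in the gas phase and the energies are given in electronic energy, unless something else is named; a barrier is counted from the reactant at its lowest located minimum. Putting the two members side by side, going from the 3-(trifluoromethyl)phenyl member to the chloro member lowers the barrier in electronic energy above the reactant at its lowest located minimum at ωB97M-V/def2-TZVP//B3LYP-D3(BJ)/def2-SVP in the gas phase by 1.3 kcal/mol, from 27.7 kcal/mol to 26.4 kcal/mol.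

Now the saddle points, and the bond to ask about is the breaking one. For the numbers on it, bond orders are Wiberg bond orders in the IAO basis, at B3LYP-D3(BJ)/def2-SVP. How far has C9-C6 gone in each member? The share of its change in bond order that C9-C6 has made at the transition state of the 3-(trifluoromethyl)phenyl member, 56%, and that at the transition state of the chloro member, 56%, are about the same.

Where on the path do the saddle points stand? In the calculation, the transition state is central in both members.

Then the far end of the path, the open chain against its ring: the reaction energy in electronic energy between the separate, relaxed molecules of the two sides at ωB97M-V/def2-TZVP//B3LYP-D3(BJ)/def2-SVP in the gas phase for the 3-(trifluoromethyl)phenyl member, 1.3 kcal/mol, is higher than that for the chloro member, -1.5 kcal/mol.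

For later reference, the barrier in electronic energy above the reactant at its lowest located minimum at B3LYP-D3(BJ)/def2-SVP in the gas phase for the chloro member, 22.8 kcal/mol, is lower than that for the 3-(trifluoromethyl)phenyl member, 25.0 kcal/mol.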